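Which bonds have to break when `O=[c:4]1[o:2][c:9](-c2ccc(-c3ccoc3)cc2)[n:1][s:5]1>>O=[C:4]=[O:2].c1cc(-c2ccc([C:9]#[N+:1][S-:5])cc2)co1` is read from left to right, and what is new on the product side?

C9-O2 breaks and S5-C4 breaks, and the drawing shows no bond between a new pair of atoms. The step drawn here, read from left to right, is a loss of carbon dioxide from a 1,3,4-oxathiazol-2-one to a nitrile sulfide.

The left side is one molecule, built on a five-membered ring of two carbons, one oxygen, one nitrogen and one sulfur. Going round that ring, C4 is bonded to O2 and S5, O2 to C9, C9 to N1, and N1 to S5. C4 also bears an unlabelled oxygen outside the ring, joined by a double bond. C9 bears a benzene ring, and at the para position of that benzene ring stands a furan ring, attached by a carbon that has no bond to the furan oxygen.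

On the right side stand two molecules. In `O=[C:4]=[O:2]`, carbon dioxide, O2 has C4 as its only partner, and C4-O2 rises to a double bond. C4 has just its two doubly bonded oxygens. The other product, `[S-:5][N+:1]#[C:9]c1ccc(-c2ccoc2)cc1`, holds the remaining ring atoms as an open chain of C9, N1 and S5. C9-N1, drawn double in the ring, rises to a triple bond. S5 has N1 as its only partner. N1 carries a formal positive charge and S5 a formal negative charge, and the reactant as drawn has no formal charges.

One set of geometries, optimised at B3LYP-D3(BJ)/def2-SVP, serves both levels; reaction energies are differences between the separate, relaxed molecules of the two sides; electronic energies in the gas phase are used throughout. From B3LYP-D3(BJ)/def2-SVP to ωB97M-V/def2-TZVP this step's reaction energy goes from 14.5 kcal/mol to 21.8 kcal/mol: the reaction energy shifts by +7.3 kcal/mol. Over 261 counted steps of this class, the median shift is +7.5 kcal/mol and eight of ten fall between +6.1 kcal/mol and +9.0 kcal/mol; this step, one of those counted, lies inside that span. On a further step of the class, the reaction energy at ωB97M-V/def2-TZVP is estimated as the one at B3LYP-D3(BJ)/def2-SVP plus 7.5 kcal/mol, allowing 1.5 kcal/mol (how far that span reaches from its median); the margin is on the shift between the two levels alone, not on how accurate either level is. This step by the rule: 14.5 kcal/mol plus 7.5 kcal/mol comes to 22.0 kcal/mol, where ωB97M-V/def2-TZVP gives 21.8 kcal/mol; the difference, 0.2 kcal/mol, is inside the margin.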